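`CC(C)(C)[C@@H:3]([F:5])[CH2:1][SiH3:6]`

The bonds to be made and broken at C1, C3, F5 and Si6 stand in the reaction as drawn: `CC(C)(C)[C@@H:3]([F:5])[CH2:1][SiH3:6]>>CC(C)(C)[CH:3]=[CH2:1].[F:5][SiH3:6]`.

The step drawn here, read from left to right, is a four-centre beta-elimination of a 2-substituted ethylsilane.

On the product side Si6-F5 is a new bond, while Si6-C1 and C3-F5 are gone. C1-C3, a single bond in the reactant, rises to a double bond. In the reactant, C1 is a methylene carbon joined to C3 and to the silyl group around Si6, which carries three hydrogens. C3 carries F5, one hydrogen and a tert-butyl group. C3 is a stereocentre as drawn. The product side consists of two separate molecules. One is the alkene `[CH2:1]=[CH:3]C(C)(C)C`, with C1 as its methylene end and the tert-butyl group on C3. The other is fluorosilane `[F:5][SiH3:6]`, in which F5 is bonded to Si6.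

A reaction energy is the difference between the separate, relaxed molecules of the two sides; only the level of the energy changes: the geometries are those of B3LYP-D3(BJ)/def2-SVP; electronic energies in the gas phase are used throughout. This step's reaction energy reads -9.6 kcal/mol at B3LYP/def2-SVP and -4.8 kcal/mol at B3LYP-D3(BJ)/def2-SVP: the reaction energy shifts by +4.8 kcal/mol. Among the 158 steps counted for this class, the median shift is +5.8 kcal/mol and eight of ten fall between +4.3 kcal/mol and +7.7 kcal/mol; among those counted, this step lies inside that span. For a further step of this class, the estimate of the reaction energy at B3LYP-D3(BJ)/def2-SVP is the value at B3LYP/def2-SVP plus 5.8 kcal/mol, give or take 1.9 kcal/mol, as far as that span reaches from the median; the margin tells how well the one level can stand in for the other in this class, not how accurate either is. This step by the rule: -9.6 kcal/mol plus 5.8 kcal/mol comes to -3.8 kcal/mol; the calculation at B3LYP-D3(BJ)/def2-SVP has -4.8 kcal/mol; the difference, 1.0 kcal/mol, is inside the margin.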